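I start at the reactant end, with two separate molecules and no new bond between them. The step as drawn is `CC[N:8]=[N+:7]=[N-:5].c1ccc(C[C:4]#[CH:1])nc1>>CC[n:8]1[n:7][n:5][cH:1][c:4]1Cc1ccccn1`. The step drawn here, read from left to right, is a 1,3-dipolar cycloaddition of an azide to an alkyne.

I read the partners one at a time. The azide is `CC[N:8]=[N+:7]=[N-:5]`. An ethyl group stands on N8. N8 is joined to N7, and N7 to the terminal N5. As drawn, N7 carries a positive formal charge and N5 a negative one. That settles the azide for me. The alkyne is `c1ccc(C[C:4]#[CH:1])nc1`. C1 is the terminal carbon and bears one hydrogen. C4 is its neighbour across the triple bond. C4 also carries a methylene group. That methylene links to a six-membered ring with one nitrogen in it. The drawing shows that ring unchanged on both sides.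

Now I compare the two sides. The product is `CC[n:8]1[n:7][n:5][cH:1][c:4]1Cc1ccccn1`. N8 is bonded to C4 there. N5 is bonded to C1 there. So two bonds form: N8-C4 and N5-C1. The ethyl group stays on N8, and the methylene group stays on C4. The five atoms N8, N7, N5, C1 and C4 make a new ring in the product. C4-C1 starts as a triple bond and ends as a ring bond. N8-N7 and N7-N5 also end as ring bonds.

I have the structures. Next I need numbers, and I fix how I read them. Unless the sentence names something else, read every energy as electronic energy at B3LYP-D3(BJ)/def2-SVP in the gas phase and every barrier as measured from the complex of the two partners. Charges are IAO charges and bond orders are Wiberg bond orders in the IAO basis.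

I keep my eye on N8 and C4, and on N5 and C1. At 1% of the stretch of the path in which the bonds change, the electronic energy at B3LYP-D3(BJ)/def2-SVP in the gas phase is 11.1 kcal/mol above the complex of the two partners, with N8-C4 at 2.47 Å (bond order 0.07), N5-C1 at 2.50 Å (0.07).

Where does the transition state lie? The transition state is reached at 30% of the stretch of the path in which the bonds change.

How high does it stand? The calculation gives a barrier of 18.3 kcal/mol above the complex of the two partners, in electronic energy at B3LYP-D3(BJ)/def2-SVP in the gas phase. Beside it stands a barrier of 23.2 kcal/mol above the complex of the two partners, in electronic energy at ωB97M-V/def2-TZVP//B3LYP-D3(BJ)/def2-SVP in the gas phase.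

Is this transition state early or late? Early or late is judged here by the bond orders: on average the two forming bonds have come 22% of their way at the transition state (early under 40%, late over 60%), which makes it early; the place on the way, in per cent of the stretch, is a second measure.

The path has a single stage. I note that and move on along the path. I look again at N8-C4 and N5-C1. At 97% of the stretch of the path in which the bonds change, the electronic energy at B3LYP-D3(BJ)/def2-SVP in the gas phase is 57.3 kcal/mol below the complex of the two partners, with N8-C4 at 1.49 Å (bond order 1.15), N5-C1 at 1.40 Å (1.29).

From the point at 97% of that stretch the energy has 13.2 kcal/mol yet to fall to the minimum at the product end of the path. The step carries a reaction energy of -70.5 kcal/mol between the minima at the two ends of the path, in electronic energy at B3LYP-D3(BJ)/def2-SVP in the gas phase.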